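`CSc1ccc([N:7]=[N+:2]=[N-:5])cc1.C=[C:6]=[CH2:4]`

Two bonds have to be made, N7-C6 and N5-C4, in `CSc1ccc([N:7]=[N+:2]=[N-:5])cc1.C=[C:6]=[CH2:4]>>C=[C:6]1[N:7](c2ccc(SC)cc2)[N:2]=[N:5][CH2:4]1`. No bond is drawn as breaking. N7 carries the benzene ring with its methylthio group. C6 is the middle carbon of the three-carbon partner, and C4 is one of its methylene ends. N7-N2 drops to a single bond. C6-C4 drops to a single bond. The other methylene end stays doubly bound to C6 and remains outside the new ring. The product holds a five-membered ring of C6, N7, N2, N5 and C4.

The step drawn here, read from left to right, is a 1,3-dipolar cycloaddition of an azide to an alkene.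

At the saddle point the reacting atoms form a ring of five atoms. How high does that saddle point lie? How much does the number shift from one level to another? I need a base to measure from, so I commit to one. The level is B3LYP-D3(BJ)/def2-SVP in the gas phase, the energies are given in electronic energy and a barrier is counted from the separated molecules, unless something else is named. The saddle point and the minima on both sides were optimised at that level. Every other level here is a single point on those geometries.

I begin at the base. The calculation finds a barrier that comes to 15.5 kcal/mol above the separated molecules, in electronic energy at B3LYP-D3(BJ)/def2-SVP in the gas phase. For the whole step I write down a reaction energy that comes to -41.3 kcal/mol between the separate, relaxed molecules of the two sides, in electronic energy at B3LYP-D3(BJ)/def2-SVP in the gas phase.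

What is the extra term at my base worth on the barrier? At B3LYP-D3(BJ)/def2-SVP, in electronic energy, the D3(BJ) dispersion term lowers the barrier, counted from the separated molecules, by 6.4 kcal/mol.

I strip the term off and keep the basis set. That single point brings a barrier that comes to 21.9 kcal/mol above the separated molecules, in electronic energy at B3LYP/def2-SVP//B3LYP-D3(BJ)/def2-SVP in the gas phase. The whole step now stands at a reaction energy that comes to -34.9 kcal/mol between the separate, relaxed molecules of the two sides, in electronic energy at B3LYP/def2-SVP//B3LYP-D3(BJ)/def2-SVP in the gas phase.

Now I change the basis set and land on B3LYP/6-31G(d). What comes out for the barrier? This single point has a barrier that comes to 20.1 kcal/mol above the separated molecules, in electronic energy at B3LYP/6-31G(d)//B3LYP-D3(BJ)/def2-SVP in the gas phase. Beside it I note a reaction energy that comes to -36.6 kcal/mol between the separate, relaxed molecules of the two sides, in electronic energy at B3LYP/6-31G(d)//B3LYP-D3(BJ)/def2-SVP in the gas phase. I measure this against my base. From B3LYP-D3(BJ)/def2-SVP to B3LYP/6-31G(d)//B3LYP-D3(BJ)/def2-SVP the barrier, counted from the separated molecules, rises by 4.6 kcal/mol; both barriers are in electronic energy in the gas phase.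

One level remains, with another functional and another basis set: ωB97X-D/6-311+G(d,p). I read the barrier there as a barrier that comes to 20.8 kcal/mol above the separated molecules, in electronic energy at ωB97X-D/6-311+G(d,p)//B3LYP-D3(BJ)/def2-SVP in the gas phase. For the two ends of the step I note a reaction energy that comes to -44.2 kcal/mol between the separate, relaxed molecules of the two sides, in electronic energy at ωB97X-D/6-311+G(d,p)//B3LYP-D3(BJ)/def2-SVP in the gas phase. Again I measure against the base. From B3LYP-D3(BJ)/def2-SVP to ωB97X-D/6-311+G(d,p)//B3LYP-D3(BJ)/def2-SVP the barrier, counted from the separated molecules, rises by 5.3 kcal/mol; both barriers are in electronic energy in the gas phase.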